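Look at the board with me: `CC[N+:6](=[CH2:5])[O-:8].C[C:7](C1OCCO1)=[CH2:2]>>CC[N:6]1[CH2:5][C@:7](C)(C2OCCO2)[CH2:2][O:8]1`. The first thing the forecaster thought about was the alkene and its two unequal ends. C7 bears a methyl group and the dioxolane ring. C2 is an unsubstituted terminal carbon. The step drawn here, read from left to right, is a 1,3-dipolar cycloaddition of a nitrone to an alkene. Which molecule is which? Partner A is `[CH2:5]=[N+:6]([O-:8])CC`, which bears C5, N6 and O8, and partner B is `[CH2:2]=[C:7](C)C1OCCO1`, which bears C2 and C7. Read the drawing and you can see what has to happen. C5-C7 forms and O8-C2 forms, so a five-membered ring closes that holds N6 and O8 side by side. C7 ends up with four carbon neighbours.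

So what should the saddle point look like to someone who has only these drawings? The forecaster reasoned that the substituents on C7 would resist the approach of C5. It also argued that a carbon-carbon bond would be the longer bond in any case. The mild electron release of the methyl group was thought to make C7 the more electron-rich carbon, which is probably a mistake, since such release enriches the terminal carbon C2 instead. In the forecaster's view, O8-C2 should be the shorter forming bond and C5-C7 the longer one.

How far along should that structure lie? The forecaster pictured a transition state with bond formation neither just begun nor nearly complete. It concluded that the transition state should be central.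

And how high should it stand? The forecaster judged that the alkene had no activating conjugation. It reasoned that the dioxolane acetal would withdraw only weakly by induction. It expected an essentially neutral cycloaddition with an entropic cost folded into the free energy. The barrier would be counted from the weakly bound complex of the two partners.

Now open the calculation. It locates a saddle point with a single imaginary frequency of 397i cm-1. The optimised structure has C5-C7 measuring 2.16 Å at the transition state. The forecast of 2.40 Å for C5-C7 is 0.24 Å longer than the calculated value. And the other new bond? The same structure has O8-C2 measuring 2.07 Å, and the forecast of 2.05 Å for O8-C2 is 0.02 Å shorter than the calculated value and counts as a hit.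

Next, the bonding. Charges are IAO charges and bond orders are Wiberg bond orders in the IAO basis, at B3LYP-D3(BJ)/def2-SVP. At the saddle point you read a C5-C7 bond order of 0.40 at the transition state beside an O8-C2 bond order of 0.39. C5-C7 stands at 42% of its change in bond order, and O8-C2 stands at 40% of its change in bond order. On average the two forming bonds stand at 41% of their change in bond order. The blind forecast that the transition state would be central holds: this is a central transition state. C5-C7 and O8-C2 are about equally far along at the transition state. Along the path the bonds change in one stage. Now watch the motion at the saddle point. Of the stretching of the two forming bonds in the imaginary mode, C5-C7 makes up 58%.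

Time for the energies. The level is ωB97M-V/def2-TZVP//B3LYP-D3(BJ)/def2-SVP in the gas phase, the energies are given in free energy (harmonic, 1 M) and a barrier is counted from the complex of the two partners, unless something else is named. What does it cost to reshape the partners? The electronic distortion energy of partner B at B3LYP-D3(BJ)/def2-SVP in the gas phase, 12.3 kcal/mol, is smaller than that of partner A, 16.9 kcal/mol. Against that cost stands an electronic interaction energy of -21.4 kcal/mol between the two distorted partners at the transition state at B3LYP-D3(BJ)/def2-SVP in the gas phase. Across the whole step comes a reaction energy that comes to -22.8 kcal/mol between the minima at the two ends of the path, in free energy (harmonic, 1 M) at ωB97M-V/def2-TZVP//B3LYP-D3(BJ)/def2-SVP in the gas phase.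

So how high is the climb? On the geometries optimised at B3LYP-D3(BJ)/def2-SVP, the saddle point's and those of the minima on both sides, the barrier in free energy (harmonic, 1 M) above the complex of the two partners in the gas phase comes to 18.6 kcal/mol at B3LYP-D3(BJ)/def2-SVP, 22.0 kcal/mol at M06-2X/6-311+G(d,p), 23.2 kcal/mol at M06-2X/def2-TZVP, 16.8 kcal/mol at PBE0-D3(BJ)/def2-SVP and 22.3 kcal/mol at ωB97M-V/def2-TZVP. The blind forecast of 23.0 kcal/mol for the barrier in free energy (harmonic, 1 M) above the complex of the two partners at ωB97M-V/def2-TZVP//B3LYP-D3(BJ)/def2-SVP in the gas phase lies 0.7 kcal/mol over the calculated value and counts as a hit.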